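How does this ring come apart, bond by bond, and what barrier does the step have?

Start with the drawing: `CC(C)[C:3]1=[CH:6][CH2:1][N:4]=[N:7][C@@H:2]1C>>CC(C)/[C:3]([CH:6]=[CH2:1])=[CH:2]\C.[N:4]#[N:7]`.

As drawn, from left to right, this step is a retro-Diels-Alder loss of dinitrogen from a 3,6-dihydropyridazine to a diene.

Begin with what sits on and next to the reacting atoms. C2 carries a methyl group and one hydrogen, and it is a stereocentre as drawn. C1 is a methylene carbon with two hydrogens and no other substituent. Next to C2 stands C3, which carries the isopropyl group, and C3 is joined by a double bond to C6, which carries one hydrogen. The reactant is a six-membered ring of four carbons and two nitrogens, with N4 and N7 joined by a double bond. Two bonds break: C1-N4 and C2-N7. These breaks free N4 and N7 as dinitrogen, in which N7-N4 rises to a triple bond. The four carbons left in a row, C1, C6, C3 and C2, make up the diene. In it C1-C6 rises to a double bond, C3-C2 rises to a double bond, and C6-C3 drops to a single bond.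

The level is B3LYP-D3(BJ)/def2-SVP throughout, and the kind of energy is electronic; a barrier is counted from the reactant at its lowest located minimum; a solvent model enters by single points alone, on the geometries optimised in the gas phase. This step's barrier stands at 9.5 kcal/mol in the gas phase and at 11.5 kcal/mol in a conductor-like polarizable continuum model of acetonitrile: the change of medium shifts the barrier by +2.0 kcal/mol. With 345 steps of this class counted, this change of medium moves the barrier by +1.9 kcal/mol in the median; +0.8 kcal/mol to +2.3 kcal/mol covers eight of ten steps; this step belongs to those counted and lies within that span. As for a further step of this class, add 1.9 kcal/mol to the value in the gas phase, and the result estimates that step's barrier in the conductor-like model of acetonitrile; that estimate has a margin of 1.1 kcal/mol, the span's greatest distance from the median; no error of a continuum model is in that margin, only the spread of the shift; the margin of this class is larger than half of its median shift (1.1 kcal/mol against 1.9 kcal/mol): in eight of ten counted steps the barrier shifts the same way, by +0.8 kcal/mol at one end and +2.3 kcal/mol at the other. This step's barrier by the rule is 9.5 kcal/mol plus 1.9 kcal/mol, which is 11.4 kcal/mol; computed in the conductor-like model of acetonitrile, the barrier is 11.5 kcal/mol, so that 0.1 kcal/mol lies between the two, inside the margin; the barrier in the gas phase, left as it is, lies 2.0 kcal/mol from the value computed in the conductor-like model of acetonitrile.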